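`O=[N+]([O-])[C@H:2]1[CH2:6][C:9](c2ccccc2)=[N:1]1`

The question is how high the barrier is for opening a four-membered ring that bears a phenyl group and one varied group, and which other quantity changes along with that barrier from member to member.

On C9 of every reactant sits a phenyl group, and C9 is joined to N1 by a double bond. On C2 sit one hydrogen and the group that varies, and C2 is joined to N1 by a single bond and to the methylene carbon C6. C6 bears nothing but its two hydrogens. Each reactant is a four-membered ring, and the ring holds N1, C2, C6 and C9.

The step opens that ring. C6-C2 breaks, C6-C9 rises to a double bond, N1-C2 rises to a double bond, and C9-N1 drops to a single bond. One bond breaks, three others change their order, and no new connection between atoms arises. The phenyl group, the varied group and all hydrogens stay on the carbons that carried them. What results is an open chain running C6, C9, N1, C2. For the nitro member the whole step is drawn as `O=[N+]([O-])[C@H:2]1[CH2:6][C:9](c2ccccc2)=[N:1]1>>O=[N+]([O-])/[CH:2]=[N:1]\[C:9](c1ccccc1)=[CH2:6]`.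

What differs lies in one place: the group on C2. That group sits directly on a reacting atom, at one end of the bond that breaks, while the phenyl group sits on C9, the ring atom opposite C2. The members fall into three groups by the atom bonded to C2. In `COC(=O)[C@H]1CC(c2ccccc2)=N1`, the methoxycarbonyl member, `CC(=O)[C@@H]1CC(c2ccccc2)=N1`, the acetyl member, and `O=C[C@@H]1CC(c2ccccc2)=N1`, the formyl member, it is a carbonyl carbon, and these three differ in what else that carbon carries: a methoxy group, a methyl group or a hydrogen. In `O=[N+]([O-])[C@H]1CC(c2ccccc2)=N1`, the nitro member, it is a nitrogen with a formal positive charge and two oxygens. In `F[C@@H]1CC(c2ccccc2)=N1`, the fluoro member, and `Br[C@H]1CC(c2ccccc2)=N1`, the bromo member, it is a halogen atom with nothing beyond it.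

Three questions stay open. How high is the barrier for each member? Does the reaction energy change along with it? And how far has the breaking bond come at the transition state?

Unless something else is named, an energy here is an electronic energy at ωB97M-V/def2-TZVP on geometries from B3LYP-D3(BJ)/def2-SVP in the gas phase, and a barrier is counted from the reactant at its lowest located minimum.

Set the nitro member beside the methoxycarbonyl member: the barrier in electronic energy above the reactant at its lowest located minimum at ωB97M-V/def2-TZVP//B3LYP-D3(BJ)/def2-SVP in the gas phase for the nitro member, 39.4 kcal/mol, is higher than that for the methoxycarbonyl member, 36.3 kcal/mol. The two members with a halogen atom on C2 stand side by side: the barrier in electronic energy above the reactant at its lowest located minimum at ωB97M-V/def2-TZVP//B3LYP-D3(BJ)/def2-SVP in the gas phase for the fluoro member, 44.3 kcal/mol, is lower than that for the bromo member, 45.4 kcal/mol. The two remaining members with a carbonyl carbon on C2 come next: the barrier in electronic energy above the reactant at its lowest located minimum at ωB97M-V/def2-TZVP//B3LYP-D3(BJ)/def2-SVP in the gas phase for the formyl member, 36.0 kcal/mol, is lower than that for the acetyl member, 37.1 kcal/mol. Over the whole set the calculation arrives at a range of 9.4 kcal/mol between the lowest and the highest value of the barrier in electronic energy above the reactant at its lowest located minimum at ωB97M-V/def2-TZVP//B3LYP-D3(BJ)/def2-SVP in the gas phase in the series. Beside it stands a range of 9.9 kcal/mol between the lowest and the highest value of the barrier in electronic energy above the reactant at its lowest located minimum at B3LYP-D3(BJ)/def2-SVP in the gas phase in the series.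

Next comes the energy of the whole step, from the closed ring to the open chain. In rising order of the reaction energy in electronic energy between the separate, relaxed molecules of the two sides at ωB97M-V/def2-TZVP//B3LYP-D3(BJ)/def2-SVP in the gas phase: the fluoro member, -0.9 kcal/mol; the bromo member, 0.6 kcal/mol; the formyl member, 4.3 kcal/mol; the acetyl member, 5.9 kcal/mol, and the methoxycarbonyl member, 6.1 kcal/mol, about the same; the nitro member, 8.5 kcal/mol.

Does the reaction energy go along with the barrier here?

Among the six members, in eight of the thirteen pairs that differ in both, the lower barrier in electronic energy above the reactant at its lowest located minimum at ωB97M-V/def2-TZVP//B3LYP-D3(BJ)/def2-SVP in the gas phase goes with the higher reaction energy between the separate, relaxed molecules of the two sides, in the other five with the lower: the two do not go one way together.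

Now the breaking bond at the transition state. The three members with a carbonyl carbon on C2 have C6-C2 at 2.15 Å at the transition state of the methoxycarbonyl member, C6-C2 at 2.15 Å at the transition state of the acetyl member and C6-C2 at 2.15 Å at the transition state of the formyl member. The other three members have C6-C2 at 2.15 Å at the transition state of the nitro member, C6-C2 at 2.13 Å at the transition state of the fluoro member and C6-C2 at 2.15 Å at the transition state of the bromo member.

A second measure of the same bond comes next. By bond order is meant the Wiberg bond order in the IAO basis, at B3LYP-D3(BJ)/def2-SVP. How far has the bond between C6 and C2 come on its way to breaking? Among the members with a carbonyl carbon on C2, C6-C2 has made 49% of its change in bond order at the transition state of the methoxycarbonyl member, C6-C2 has made 50% of its change in bond order at the transition state of the acetyl member, and C6-C2 has made 51% of its change in bond order at the transition state of the formyl member. For the other three, C6-C2 has made 50% of its change in bond order at the transition state of the nitro member, C6-C2 has made 49% of its change in bond order at the transition state of the fluoro member, and C6-C2 has made 47% of its change in bond order at the transition state of the bromo member. As for where the saddle point stands on the path, the transition state is central in all six members.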